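`O=[C:7]1[O:2][C@@H:5]2[CH:4]=[CH:8][C@@:3]1(C(F)(F)F)[C:6](C(F)(F)F)=[CH:11]2>>O=[C:7]=[O:2].FC(F)(F)[c:3]1[cH:8][cH:4][cH:5][cH:11][c:6]1C(F)(F)F`

`CS[C:6]1=[CH:11][C@@H:5]2[O:2][C:7](=O)[C@@:3]1(C(F)(F)F)[CH:8]=[CH:4]2>>O=[C:7]=[O:2].CS[c:6]1[c:3](C(F)(F)F)[cH:8][cH:4][cH:5][cH:11]1`

Each of the two reactions drawn here, read from left to right, is a retro-Diels-Alder loss of carbon dioxide from the bicyclic adduct of a 2-pyrone and an alkyne.

The single change between the two structures lies on C6: the trifluoromethyl member carries a trifluoromethyl group there, and the methylthio member carries a methylthio group, bound through sulfur. Each reactant is a bicyclic lactone with C3 and C5 as its bridgehead atoms. Three bridges join these two atoms. One is the lactone bridge of C7 and O2, in which C7 also bears the carbonyl oxygen. The second is C8 and C4, joined by a double bond, with a hydrogen on each atom. The third is C6 and C11, joined by a double bond, with a hydrogen on C11. C3 carries a trifluoromethyl group in each member, and C5 carries a hydrogen. In each reaction two bonds break, C3-C7 and C5-O2. No new bond joins atoms that stand apart in the reactant. O2-C7 rises to a double bond, while C3-C8, C3-C6, C4-C5 and C5-C11 gain double-bond character. C6 stands next to C3, which loses its bond to C7, and no bond to C6 breaks. The products are carbon dioxide, which holds C7 and O2, and a benzene ring of C3, C8, C4, C5, C11 and C6. In the trifluoromethyl member this ring bears trifluoromethyl groups on the adjacent atoms C3 and C6; in the methylthio member it bears a trifluoromethyl group on C3 and a methylthio group on C6.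

No lower barrier is named where the two lie within 1.0 kcal/mol; the kind of energy and the medium stay the same throughout: electronic energy, in the gas phase; one set of geometries, from B3LYP-D3(BJ)/def2-SVP, serves both levels; the zero of both barriers is the reactant at its lowest located minimum.

At B3LYP-D3(BJ)/def2-SVP one finds a barrier of 15.0 kcal/mol for the trifluoromethyl member and of 13.5 kcal/mol for the methylthio member; the gap is 1.5 kcal/mol, and the lower barrier is the methylthio member's.

At B3LYP-D3(BJ)/def2-TZVP the calculation gives 13.5 kcal/mol for the trifluoromethyl member and 11.8 kcal/mol for the methylthio member: the two lie 1.7 kcal/mol apart, and the methylthio member has the lower barrier.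

Going from B3LYP-D3(BJ)/def2-SVP to B3LYP-D3(BJ)/def2-TZVP, the barrier of the trifluoromethyl member moves by -1.5 kcal/mol, that of the methylthio member by -1.7 kcal/mol; with its sign, as the methylthio member's barrier less the trifluoromethyl member's, the gap reads -1.5 kcal/mol and then -1.7 kcal/mol: a move of 0.2 kcal/mol.

Among 329 counted pairs that 247 reactions of the class form, the median size of a barrier's move is 1.6 kcal/mol, that of a gap's move 0.2 kcal/mol; 0.3 kcal/mol or less is the move of eight gaps in ten; where the gap is called at B3LYP-D3(BJ)/def2-SVP, in 129 pairs, the order holds at B3LYP-D3(BJ)/def2-TZVP in 111, turns in none and is too close to call in 18; the class's count takes in this pair too.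

Should a further pair of this class come up, what the gap is at B3LYP-D3(BJ)/def2-SVP serves as the estimate at B3LYP-D3(BJ)/def2-TZVP, and eight of ten stay within 0.3 kcal/mol of that; a single barrier is another matter: its median move, 1.6 kcal/mol, is at least twice the gap's, 0.2 kcal/mol; how true either level is lies outside these numbers.

Worked on this pair: a move of 0.2 kcal/mol, within the allowance of 0.3 kcal/mol; the pair's order holds: the methylthio member has the lower barrier at B3LYP-D3(BJ)/def2-SVP and at B3LYP-D3(BJ)/def2-TZVP.

How often such an estimate holds was counted on some computed cases of the class; for further cases it may hold less often.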